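Question: for the addition of `[CH:4]#[N+:9][O-:1]` to `CC(=O)/[CH:2]=[CH:8]/C(F)(F)F`, follow the path from the complex of the two partners to the product and say where the transition state lies, what its barrier is, and in what order the two new bonds are made.

The reacting atoms form a ring of five: O1, N9 and C4 come from the first molecule, C8 and C2 from the second. With labels the reaction is `[CH:4]#[N+:9][O-:1].CC(=O)/[CH:2]=[CH:8]/C(F)(F)F>>CC(=O)[C@@H:2]1[O:1][N:9]=[CH:4][C@H:8]1C(F)(F)F`. In `[CH:4]#[N+:9][O-:1]` the terminal carbon C4 carries a hydrogen and is drawn with a triple bond to N9, which bears a formal positive charge; O1 bears the formal negative charge. In `CC(=O)/[CH:2]=[CH:8]/C(F)(F)F` the alkene carbon C2 carries the acetyl group and C8 carries the trifluoromethyl group, the two groups lying trans across the double bond. The product `CC(=O)[C@@H]1ON=C[C@H]1C(F)(F)F` is a five-membered heterocycle in which these two groups sit on neighbouring saturated carbons.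

Reading the drawn structures, two bonds form: C4-C8 is a new bond between the carbon end of the first molecule and the carbon that holds the trifluoromethyl group, and O1-C2 is a new bond between the oxygen end and the carbon that holds the acetyl group. Within the ring, C4-N9 goes from the drawn triple bond to a double bond, and C8-C2 drops to a single bond. At the transition state the carbonyl of the acetyl group is s-cis to the reacting C8-C2 double bond.

Three things are open. Where on the path does the energy reach its top? How high is that top? Do the two new bonds grow in parallel, or one after the other?

Two conventions are needed for the answer. For the energies, unless something else is named, an energy here is an electronic energy at B3LYP-D3(BJ)/def2-SVP in the gas phase, and a barrier is counted from the complex of the two partners. For the bonds, by bond order is meant the Wiberg bond order in the IAO basis, by charge the IAO charge.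

The place to look at is the top of the energy profile, and there the two distances that close the ring, carbon to carbon on one side and oxygen to carbon on the other. In the calculation, 31% into the stretch of the path in which the bonds change, the electronic energy at B3LYP-D3(BJ)/def2-SVP in the gas phase stands at 11.5 kcal/mol above the complex of the two partners; C4-C8 is 2.17 Å long (bond order 0.32), O1-C2 is 2.38 Å long (0.20). This point is the transition state itself, and the optimised path has a barrier in electronic energy above the complex of the two partners at B3LYP-D3(BJ)/def2-SVP in the gas phase that comes to 11.5 kcal/mol. A single-point energy on the same geometries yields a barrier in electronic energy above the complex of the two partners at ωB97M-V/def2-TZVP//B3LYP-D3(BJ)/def2-SVP in the gas phase that comes to 14.8 kcal/mol.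

What about the sequence of the two ring-closing bonds over the whole stretch? Here the computed bond orders speak: along the path C4-C8 changes before O1-C2.

What remains is the product end of the path. The things to read there are the same two distances, now as ring bonds of the heterocycle, and the energy relative to the starting complex. At that end, 99% into the stretch of the path in which the bonds change, the electronic energy at B3LYP-D3(BJ)/def2-SVP in the gas phase stands at 29.3 kcal/mol below the complex of the two partners; C4-C8 is 1.53 Å long (bond order 0.97), O1-C2 is 1.59 Å long (0.84).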